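Start with what hangs on the two carbons that react, a methyl group and a hydrogen on one, three nitrogens on the other: `[H]/N=[CH:9]/C.[H]/N=[C:6](\N)[N:8](C)C>>[H]/N=[C:9](/C)[N:8](C)C.[H]/N=[CH:6]\N`. The class of this step gathers steps that start from two molecules, drawn from a public data set and recomputed alike, in each of which, as here, a carbon-hydrogen bond forms, a carbon-nitrogen bond forms, a carbon-hydrogen bond breaks and a carbon-nitrogen bond breaks. In the steps of one class the same bonds change and the same ones share an atom; the members have at most 9 non-hydrogen atoms.

As a synthetic chemist, I look at the pair of carbons, C9 and C6, each of which sits in a carbon-nitrogen double bond. The first molecule is ethanimine, a small neutral imine: C9 carries the methyl group, the hydrogen H9 and a double bond to a nitrogen that has one hydrogen of its own. The second molecule is dimethylguanidine, also neutral: C6 carries a double bond to the same kind of nitrogen, an amino group with two hydrogens, and N8, which bears two methyl groups. The partners trade one group each, a hydrogen for a dimethylamino group. C9-H9 breaks and C6-H9 forms; N8-C6 breaks and N8-C9 forms. At the saddle point, the reacting atoms C6, H9, C9 and N8 form a ring of four atoms. The products are two amidines: on C9, N8 now stands beside the methyl group and the imine nitrogen, in dimethylacetamidine; on C6, H9 now stands beside the imine nitrogen and the amino group, in formamidine.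

Electronic energies in the gas phase, barriers from the separated molecules; both levels on geometries from B3LYP-D3(BJ)/def2-SVP. At B3LYP/def2-SVP this step's barrier is 81.0 kcal/mol, at B3LYP-D3(BJ)/def2-SVP 71.5 kcal/mol: a move by -9.5 kcal/mol. Its class, 60 steps computed alike, has a median of -6.4 kcal/mol for that change, with eight of ten from -8.8 kcal/mol to -4.9 kcal/mol: this step lies under the lower end of that span. With the median of the class added, the barrier at B3LYP/def2-SVP met the one at B3LYP-D3(BJ)/def2-SVP within 2.4 kcal/mol in eight of ten or more of the counted steps; the same sum and allowance serve for a next step computed alike. If nothing is added, this step's barrier at B3LYP/def2-SVP is 9.5 kcal/mol off the one at B3LYP-D3(BJ)/def2-SVP; the class's median added gives a sum of 74.6 kcal/mol, 3.1 kcal/mol away: outside the allowance. This step is one of the 60 steps counted.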